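`COC(=O)O[C@@H:4](C)[C:5](=O)[N:3]=[N+:9]=[N-:6]`

C4-N3 forms, while C4-C5 and N3-N9 break, all in the same step: `COC(=O)O[C@@H:4](C)[C:5](=O)[N:3]=[N+:9]=[N-:6]>>COC(=O)O[C@@H:4](C)[N:3]=[C:5]=O.[N:9]#[N:6]`. In that step C5-N3 rises to a double bond, and N9-N6, drawn as a double bond in the reactant, becomes the triple bond of the dinitrogen molecule. The reactant `COC(=O)O[C@@H:4](C)[C:5](=O)[N:3]=[N+:9]=[N-:6]` has a short backbone. C4 is a stereocentre that carries four groups: a hydrogen, a methyl group, the oxygen of a methyl carbonate group, and C5. C5 is a carbonyl carbon, with its oxygen doubly bonded and N3 as its other substituent besides C4. N3 is the inner nitrogen of the azide group and is joined to C5 and N9. N9 is the central nitrogen, with a formal positive charge, and N6 is the terminal nitrogen, with a formal negative charge.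

The organic product `COC(=O)O[C@@H:4](C)[N:3]=[C:5]=O` is an isocyanate. Its nitrogen, N3, is now the atom attached to C4, and C5 stands between N3 and the carbonyl oxygen, which stays on C5 throughout. The hydrogen, the methyl group and the methyl carbonate group all remain on C4, and each appears in the product as it was drawn in the reactant. The carbonate carbon, its three oxygens and its methyl group are untouched by the bond changes. C4 is drawn as a stereocentre in both structures, with N3 in the product standing where C5 stands in the reactant. The remaining two nitrogens, N9 and N6, leave as `N#N`.

For this reaction's class there is a card, counted over 34 reactions that we computed ourselves; as drawn, each is a Curtius rearrangement, and each has a path that joins its two ends; all of them start from an acyl azide in which a secondary carbon shifts (Curtius). A barrier counts from the minimum at the reactant end of the path; all energies are electronic, at ωB97M-V/def2-TZVP//B3LYP-D3(BJ)/def2-SVP in the gas phase. The card's barriers have a median of 26.5 kcal/mol; eight of ten lie between 25.7 kcal/mol and 29.6 kcal/mol. With each member left out in turn, the median of the others misses its barrier by 1.1 kcal/mol on the mean and comes within two kcal/mol for 79% of them. Left out in its turn, this reaction is given 26.5 kcal/mol. The barrier from the calculation itself is 29.7 kcal/mol. Among the card's barriers this one lies at the upper edge of the span that holds eight of ten. At 3.2 kcal/mol too low, the estimate's miss is larger than the card's mean error of 1.1 kcal/mol. At the saddle point, C4-N3 measures 2.19 Å to 2.26 Å in eight of ten of the card's reactions, 2.20 Å by the card's estimate and 2.20 Å in the calculation; C4-C5 measures 1.60 Å to 1.64 Å in eight of ten of the card's reactions, 1.60 Å by the card's estimate and 1.63 Å in the calculation; N3-N9 measures 1.75 Å to 1.81 Å in eight of ten of the card's reactions, 1.79 Å by the card's estimate and 1.78 Å in the calculation. By how far its bonds have changed, this is an early transition state.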